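A: Here is what the forecaster saw: `c1(-n2cccc2)c[n:8]cc(n1)-n1cc(CC(=O)O)c2c1cccc2.[CH2:2](c1ccc(cc1)F)[Br:1]>>c1n(c2c(cccc2)c1CC(O)=O)-c1c[n+:8]([CH2:2]c2ccc(cc2)F)cc(n1)-n1cccc1.[Br-:1]`. The forecaster reasoned that two neutral partners would become a cation and an anion.

B: Spell out the partners and the bonds.

A: The substrate is `c1cccn1-c1c[n:8]cc(n1)-n1cc(CC(O)=O)c2ccccc21`, and the fluorobenzyl bromide is `c1cc(F)ccc1[CH2:2][Br:1]`. N8-C2 forms and C2-Br1 breaks. In the product N8 bears a positive charge, and bromide stands alone as an anion.

B: What kind of step is that?

A: The change drawn is a displacement of halide from an alkyl halide by the ring nitrogen of a pyridine-type heteroarene.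

B: What did the forecaster make of the charge separation?

A: It expected nothing but the attraction between the two ions to stabilise that separation.

B: And the attacking nitrogen?

A: The forecaster judged N8 a poor nucleophile. It argued that the second ring nitrogen would withdraw electron density. The forecaster thought that the indole and pyrrole substituents would act mainly as inductive acceptors on the ring.

B: What of the carbon under attack and the leaving group?

A: The forecaster expected the aryl ring to help at the benzylic carbon, and it expected bromide to be a good leaving group. The forecaster concluded that these aids would lower the barrier but would leave the cost of separating charge in place.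

B: And the shape at the saddle point?

A: From the weak nucleophile and the stabilised benzylic carbon the forecaster inferred a stretched C2-Br1 bond. It expected N8-C2 to be clearly longer than a finished bond.

B: Now the calculation.

A: Behind both energies and geometries stands OrbMol v2 (a neural network potential). Values are gas-phase free energy (low modes treated after Grimme, at 298 K and 1 atm), measured from the partners' complex, if nothing else is said.

B: How high is the step?

A: The calculation arrives at a 40.1 kcal/mol barrier. The blind forecast of 29.0 kcal/mol for the barrier came out 11.1 kcal/mol too low. The path was followed from one initial conformer.

B: How do the three reacting atoms line up at the transition state?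

A: The computed structure shows an angle N8-C2-Br1 of 164° at the saddle.

B: How far have the two bonds changed there?

A: GFN2-xTB supplied both the charges and the Wiberg bond orders. The saddle point carries N8-C2 with a bond order of 0.38 at the saddle and C2-Br1 with a bond order of 0.42.

B: What about the charge on each partner?

A: The substrate has given up charge at the saddle point, and the fluorobenzyl bromide has taken up charge at the transition state.

B: Give me the lengths, with C2-Br1 taken up now.

A: We begin with a C2-Br1 separation of 1.96 Å at the reactant end of the path. Next comes C2-Br1 at 2.58 Å at the transition state. The guess of 2.58 Å for C2-Br1 came out right to the printed digit.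

B: And N8-C2?

A: The computed structures give an N8-C2 separation of 1.49 Å at the path's end. Beside it stands N8-C2 at 1.92 Å at the transition state. The guess of 2.08 Å for N8-C2 was 0.16 Å too long. The potential imitates ωB97M-V/def2-TZVPD.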